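`FC(F)(F)[C:7]([O:2][CH2:4][CH:5]=[CH2:1])=[CH2:9]`

C9-C1 has to be made and O2-C4 has to be broken. In the same step C7-O2 rises to a double bond, C4-C5 rises to a double bond, C9-C7 drops to a single bond and C5-C1 drops to a single bond. The whole change, with labels on the reacting atoms, is `FC(F)(F)[C:7]([O:2][CH2:4][CH:5]=[CH2:1])=[CH2:9]>>FC(F)(F)[C:7](=[O:2])[CH2:9][CH2:1][CH:5]=[CH2:4]`.

The reactant is `C=CCOC(=C)C(F)(F)F`, labelled `FC(F)(F)[C:7]([O:2][CH2:4][CH:5]=[CH2:1])=[CH2:9]`. It is an open-chain ether with two different carbon groups on O2. On one side of the oxygen stands C7, which carries the trifluoromethyl group and is double-bonded to C9, a terminal methylene. On the other side stands C4, a methylene carbon, joined to C5, which carries one hydrogen and is double-bonded to C1, another terminal methylene. Note for later: the trifluoromethyl group is the only substituent on the reacting atoms; C4, C5, C1 and C9 carry hydrogens alone.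

Going round the reacting atoms: O2, C4, C5, C1, C9, C7. These six atoms form the ring of the transition state, and its shape is a boat.

The product is `C=CCCC(=O)C(F)(F)F`, labelled `FC(F)(F)[C:7](=[O:2])[CH2:9][CH2:1][CH:5]=[CH2:4]`, an open-chain ketone. O2 is the carbonyl oxygen and C7 the carbonyl carbon. The trifluoromethyl group stays on C7, so it now sits directly on the carbonyl carbon, with its three fluorines untouched. The other group on C7 is a chain of four carbons, running C9, C1, C5, C4. C9 and C1 are both methylene carbons, C5 still carries its one hydrogen, and C4 is now the terminal methylene, double-bonded to C5. The three-carbon unit has swapped its point of attachment: it hung from oxygen by its C4 end, and it hangs from carbon by its C1 end.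

For this reaction's class there is a card, counted over 45 reactions that we computed ourselves; as drawn, each is a Claisen-type [3,3]-sigmatropic rearrangement of an allyl vinyl or allyl aryl ether, sulfide or amine, and each has a path that joins its two ends; all of them are computed here along the path that passes through a boat-shaped saddle point, and start from an allyl vinyl ether with at most one group, at position 2. At ωB97M-V/def2-TZVP//B3LYP-D3(BJ)/def2-SVP in the gas phase, all energies are electronic; a barrier counts from the minimum at the reactant end of the path. Eight of ten barriers of the card lie between 26.7 kcal/mol and 35.8 kcal/mol; the median is 33.2 kcal/mol. Tried on its own members, each left out in turn, the median of the others misses the calculated barrier by 2.0 kcal/mol on the mean; 62% of these estimates lie within two kcal/mol. Left out in its turn, this reaction is given 33.1 kcal/mol. The calculation gives a barrier of 33.5 kcal/mol. This barrier lies inside the span in which eight of ten of the card's barriers lie. The estimate missed by 0.4 kcal/mol, too low; that is smaller than the card's mean error of 2.0 kcal/mol. At the saddle point, C9-C1 measures 2.39 Å to 2.53 Å in eight of ten of the card's reactions, 2.40 Å by the card's estimate and 2.40 Å in the calculation; O2-C4 measures 1.92 Å to 1.97 Å in eight of ten of the card's reactions, 1.94 Å by the card's estimate and 1.99 Å in the calculation. As judged by how far its bonds have changed, the saddle point is central.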